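`C1CCC(CC[S@@H+:7][SiH2-:3])C1>>C1CCC(CC[S:7][SiH3:3])C1`

`COc1ccccc1CC[S@H+:7][SiH2-:3]>>COc1ccccc1CC[S:7][SiH3:3]`

Read from left to right, both reactions drawn here are of one class: each is a shift of a hydrogen from sulfur to silicon in the Lewis adduct of a silylene with a single thiol molecule, the second half of the insertion into the S-H bond, computed in the gas phase.

Both reactions share one reacting core: a sulfur atom, S7, that carries a hydrogen, H7, and is bonded to a silicon atom, Si3, which bears two hydrogens of its own. A chain of two methylene carbons also hangs from S7, which therefore has three bonds in each reactant, and S7 carries a formal positive charge while Si3 carries a formal negative charge. In the cyclopentyl member and the 2-methoxyphenyl member alike, H7 passes from S7 to Si3: the Si3-H7 bond forms and the S7-H7 bond breaks, in the same step. The two members differ in the group at the far end of the chain. The cyclopentyl member has a saturated five-membered carbon ring there, joined through one ring carbon. The 2-methoxyphenyl member has a benzene ring, joined through one ring carbon, with a methoxy group on the neighbouring ring carbon. Two methylene carbons separate this group from S7, so it stands neither on a reacting atom nor next to one. Each product is a neutral silyl sulfide: S7 links the chain to Si3, which now bears three hydrogens, and neither atom carries a formal charge.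

A gap is called only where it is larger than 1.0 kcal/mol; both kinds of energy rest on the geometries computed at B3LYP-D3(BJ)/def2-SVP, and the harmonic frequencies are computed there too; the numbers compared are barriers at B3LYP-D3(BJ)/def2-SVP in the gas phase; the two barriers have the same kind of zero: the reactant at its lowest located minimum; for the free energies every molecule counts as an ideal gas at 1 atm and 298.15 K. In electronic energy the calculation gives 15.4 kcal/mol for the cyclopentyl member and 19.0 kcal/mol for the 2-methoxyphenyl member; the cyclopentyl member's is the lower by 3.6 kcal/mol. The cyclopentyl member's barrier stands at 13.7 kcal/mol and the 2-methoxyphenyl member's at 16.0 kcal/mol in free energy: the two lie 2.3 kcal/mol apart, and the cyclopentyl member has the lower barrier. The cyclopentyl member's barrier moves by -1.7 kcal/mol from electronic energy to free energy, the 2-methoxyphenyl member's by -3.0 kcal/mol; the 2-methoxyphenyl member's barrier less the cyclopentyl member's makes a gap of +3.6 kcal/mol before the change and of +2.3 kcal/mol after, a move of 1.3 kcal/mol. Among 123 counted pairs that 117 reactions of the class form, the median size of a barrier's move is 2.3 kcal/mol, that of a gap's move 0.4 kcal/mol; 0.9 kcal/mol or less is the move of eight gaps in ten; the order that is called in electronic energy, in 50 pairs, stands in free energy in 41, is turned round in none and is too close to call in 9; this pair is one of those counted. Should a further pair of this class come up, the gap in electronic energy carries over to free energy as it is, within 0.9 kcal/mol in eight cases of ten; the barriers themselves move at least twice as far: 2.3 kcal/mol in the median against 0.4 kcal/mol; these numbers leave aside how near the harmonic treatment comes to the truth. Worked on this pair: a move of 1.3 kcal/mol, beyond the allowance of 0.9 kcal/mol; and the order stands: the lower barrier is the cyclopentyl member's in electronic energy and in free energy.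

How often such an estimate holds was counted on some computed cases of the class; for further cases it may hold less often.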